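Question: which bonds change in the step below, and how does its barrier stand between two kinds of calculation, among the steps of its class, and for a next step of that class?

The reactant `C[CH2:1][C:2](N)(N)[NH:8][CH3:7]` is a single neutral molecule with no ring and no formal charge. Its central carbon C2 bears four groups and no hydrogen: two amino groups, the nitrogen N8, and an ethyl group attached through its methylene carbon C1. Next to the other reacting centre, N8 bears one hydrogen and the methyl carbon C7, and H7 is one of the three hydrogens on C7. The step as drawn is `C[CH2:1][C:2](N)(N)[NH:8][CH3:7]>>N[C-:2](N)[NH+:8]=[CH2:7].C[CH3:1]`. The steps of its class are taken from two public data sets and computed anew: those in which the same pattern of bonds between the same elements forms, breaks and changes in order.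

Along the chain of atoms, C1 is bonded to C2, C2 to N8 and N8 to C7, so the two carbons that exchange H7 stand three bonds apart in the reactant. The C7-H7 bond breaks and the C1-H7 bond forms, which carries H7 from the methyl carbon on nitrogen to the methylene carbon of the ethyl group. The C2-C1 bond breaks, which detaches the ethyl group from the central carbon. One molecule thus gives two. The ethyl group, now bearing the former H7 on C1, leaves as ethane, `CC`. The other product, `[CH2:7]=[NH+:8][C-:2](N)N`, is new in three respects: C7 is a methylene end doubly bonded to N8, N8 carries a positive formal charge, and C2 carries a negative formal charge while bearing its two amino groups and N8.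

Both barriers are electronic energies in the gas phase, counted from the minimum at the reactant end of the path, on geometries from B3LYP-D3(BJ)/def2-SVP. At B3LYP/def2-SVP this step's barrier is 71.0 kcal/mol, at B3LYP-D3(BJ)/def2-SVP 71.0 kcal/mol: a move by 0.0 kcal/mol. Eight of ten of the 79 steps of its class computed alike show a move between -0.6 kcal/mol and +0.7 kcal/mol, with a median of -0.2 kcal/mol: this step lies inside that span. A small median move, -0.2 kcal/mol: what counts on a next step of this class computed alike is the allowance, 0.9 kcal/mol around the barrier at B3LYP/def2-SVP with the median added: it held in eight of ten or more of these steps. For this step the sum is 70.8 kcal/mol and the barrier at B3LYP-D3(BJ)/def2-SVP 71.0 kcal/mol: 0.2 kcal/mol apart, within the allowance; with nothing added the two barriers lie 0.0 kcal/mol apart; this step is one of the 79 steps counted. With the geometries unchanged, a better level, ωB97M-V/def2-TZVP, gives this step a barrier of 79.9 kcal/mol.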